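The forecaster thought first of the six-membered ring with its four nitrogens. We write the whole step on the board: `C[c:10]1[n:11][n:6][cH:9][n:7][n:4]1.COB(OC)[CH:3]=[CH2:8]>>COB(OC)[C@H:3]1[C@@:10]2(C)[N:11]=[N:6][C@H:9]([N:7]=[N:4]2)[CH2:8]1`. As drawn, from left to right, this step is a Diels-Alder reaction of an azine with an alkene. Partner A is `C[c:10]1[n:11][n:6][cH:9][n:7][n:4]1`, which bears N4, N6, N7, C9, C10 and N11, and partner B is `[CH2:8]=[CH:3]B(OC)OC`, which bears C3 and C8.

Let us read the drawing slowly. In partner A the ring runs C10, N11, N6, C9, N7, N4 and back to C10. C10 carries a methyl group and C9 carries a hydrogen. In partner B, C3 carries the boron with its two methoxy groups, and C8 is the bare methylene end. Two bonds form, C10-C3 and C9-C8, and they join the alkene across the two ring carbons. In the product N4-N7 and N11-N6 are drawn as double bonds, and C3-C8 is drawn as a single bond.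

Now we follow the forecaster from these drawings alone. The forecaster reasoned that electrons would flow from the alkene into the ring. It concluded that the barrier would depend on how well the alkene could donate. The forecaster thought the empty orbital on boron would make a weak acceptor, with the two methoxy groups quenching part of that. It judged that the alkene would be activated strongly in neither sense. It reasoned that the methyl group on C10 would lift the accepting orbital of the ring a little and would stand in the way at that terminus. From these thoughts the forecaster inferred a barrier somewhat above that of an unsubstituted ring with a simple alkene.

The forecaster expected the two new bonds to be clearly unequal at the transition state. It reasoned that C10-C3 would stay long, joining the two most encumbered and least polarized carbons. It reasoned that C9-C8 should be shorter, joining the more electrophilic ring carbon to what it mistook for the more nucleophilic end of the alkene, though the empty orbital on boron in fact makes C8 the electrophilic end. The forecaster pictured a strongly downhill step, and it concluded that the transition state would come early. It expected both distances to stay beyond their final bond lengths.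

Now we go to the calculation. The setting, unless another is named: electronic energy, ωB97X-D/def2-SVP//B3LYP-D3(BJ)/def2-SVP, the gas phase, with a barrier measured from the separated molecules. We start with the frontier orbitals. Partner A brings the HOMO of partner A at -6.5 eV at B3LYP-D3(BJ)/def2-SVP and the LUMO of partner A at -3.0 eV at B3LYP-D3(BJ)/def2-SVP. Partner B brings the HOMO of partner B at -7.4 eV at B3LYP-D3(BJ)/def2-SVP and the LUMO of partner B at -0.6 eV at B3LYP-D3(BJ)/def2-SVP. Which pairing of orbitals stands closest? The gap from the HOMO of partner B to the LUMO of partner A at B3LYP-D3(BJ)/def2-SVP, 4.4 eV, is smaller than the gap from the HOMO of partner A to the LUMO of partner B at B3LYP-D3(BJ)/def2-SVP, 5.9 eV.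

How high is the climb to the saddle point? The calculation gives a barrier of 9.1 kcal/mol in electronic energy above the separated molecules at ωB97X-D/def2-SVP//B3LYP-D3(BJ)/def2-SVP in the gas phase. The blind forecast of 18.0 kcal/mol for the barrier in electronic energy above the separated molecules at ωB97X-D/def2-SVP//B3LYP-D3(BJ)/def2-SVP in the gas phase turned out 8.9 kcal/mol too high. Comparing the two sides of the step, we reach a -27.6 kcal/mol reaction energy in electronic energy between the separate, relaxed molecules of the two sides at ωB97X-D/def2-SVP//B3LYP-D3(BJ)/def2-SVP in the gas phase.

Back at the saddle point, we take the two new bonds one at a time. The optimised structure has C10-C3 at 2.23 Å at the transition state. The forecast of 2.45 Å for C10-C3 turned out 0.22 Å too long. Turning to the other new bond, we find C9-C8 at 2.06 Å. The forecast of 2.15 Å for C9-C8 turned out 0.09 Å too long, which counts as a hit. For comparison we set beside them C10-C3 at 1.58 Å at the product end of the path and C9-C8 at 1.56 Å.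

Lengths are one gauge of a changing bond, and bond orders are another. Bond orders are Wiberg bond orders in the IAO basis and charges are IAO charges, at B3LYP-D3(BJ)/def2-SVP. The two new bonds carry a bond order of 0.32 for C10-C3 at the transition state and a bond order of 0.42 for C9-C8. Between the vinyl carbons we find a bond order of 1.47 for C3-C8. The nitrogen pairs of the ring show a bond order of 1.62 for N4-N7 and a bond order of 1.59 for N11-N6. Around C10 we read a bond order of 1.21 for C10-N4 and a bond order of 1.23 for C10-N11. Around C9 we read a bond order of 1.21 for N7-C9 and a bond order of 1.23 for N6-C9. C10-C3 stands at 35% of its change in bond order, and C9-C8 stands at 44% of its change in bond order. On average the two forming bonds stand at 40% of their change in bond order. The blind forecast that the transition state would be early holds: the transition state is early.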